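Every bond stays put through this step, and the drawing at the end is the drawing at the start. You asked how the urea turns in these two molecules: `[NH:4](c1ccccc1)[C:3](=[O:5])[N:6]1[C@:2]2(CC[CH2:1]1)c1n3c(c(nc1-c1ccccc21)O)ncc3`, compound P, and `c1[c:11](cccc1)[NH:13][C:10](=[O:7])[N:9]1[CH2:8]C2=C(NC(c3c(n(c4ccccc4c3O)CCC(C)C)=O)=NS2(=O)=O)C[CH2:12]1`, compound Q. The step, each time, is a rotation around the carbon-nitrogen bond in a urea. In both, a carbonyl carbon holds its oxygen, a nitrogen bearing a hydrogen and a phenyl group, and a ring nitrogen: C3 holds O5, N4 and N6, while C10 holds O7, N13 and N9. Energies and geometries come from a neural network potential, OrbMol v2. The drawings part ways on the ring nitrogen. N6 carries the methylene C1 and the spiro carbon C2, whereas N9 carries the methylene carbons C8 and C12; C8 leads to a ring alkene carbon and C12 to another methylene. These molecules differ in more than the groups next to the axis. Compound P joins its ring through the spiro carbon to a benzene ring and a hydroxy-bearing imidazopyrazine, and compound Q fuses its ring to a sulfonyl-bearing ring that leads to a hydroxyquinolone with an isopentyl chain.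

Track one thing first: which neighbour of the ring nitrogen sits by the carbonyl oxygen. C1 and C2 of compound P trade places: C1 is on the side of O5 at the start, C2 at the end. At the start C3-N6 of compound P is 1.38 Å, at the transition state 1.43 Å, at the end 1.38 Å. C3-N4 of compound P turns as well on the way. Counting starts at the starting form, with gas-phase electronic energy. The turn passes through a saddle point 12.9 kcal/mol above the start for compound P. One starting conformer of each molecule was followed. The end of compound P lies 4.6 kcal/mol above the start. Each molecule has a single located saddle point here, and others may exist.

Now take the other urea and read it the same way. The side of O7 of compound Q is held by C12 at the start and by C8 at the end. The torsion O7-C10-N9-C12 of compound Q reads 63° in the transition structure, against about -15° at the start and about 145° at the end. The torsion angle O7-C10-N9-C8 of compound Q goes from about -170° at the start to -58° at the saddle and to about 0° at the end. At the saddle point C12 and C8 of compound Q straddle the carbonyl plane and lean toward O7. C10-N9 of compound Q goes from 1.39 Å at the start to 1.45 Å in the transition state and to 1.39 Å at the end. The angle sum at N9 of compound Q is 356° at the start, about 330° at the saddle and 352° at the end. C10-O7 of compound Q is 1.22 Å at the start, 1.21 Å in the transition state and 1.21 Å at the end. At the saddle point the tilt about C10-N13, counted from flat, of compound Q comes to about 0°; it is about 5° at the start and about 0° at the end. Here the energy profile gives a climb of 6.9 kcal/mol to the saddle point for compound Q. The potential approximates ωB97M-V with def2-TZVPD. The step of compound Q ends 2.5 kcal/mol above its start. The final reading is a barrier of 4.4 kcal/mol for the way back of compound Q. The barrier of compound P is 6.0 kcal/mol higher than that of compound Q.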